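`C[CH2:8][OH:5].CC(C)OC[CH:1]=[O:3]`

C8 carries a methyl group, the oxygen O5 with its hydrogen H5, and the hydrogen H8. C1 is an aldehyde carbon, double-bonded to O3, and next to it stands a methylene group that leads through an ether oxygen to an isopropyl group. The step as drawn is `C[CH2:8][OH:5].CC(C)OC[CH:1]=[O:3]>>C[CH:8]=[O:5].CC(C)OC[CH2:1][OH:3]`. The step drawn here, read from left to right, is an uncatalysed transfer of two hydrogens from an alcohol to a carbonyl group.

H8-C8 and O5-H5 break, while H8-C1 and H5-O3 form. C8-O5 gains double-bond character, and C1-O3 drops to a single bond.

What should such a step cost? The forecaster reasoned that only the contact of the alcohol with O3 would activate the carbonyl group. It thought that H8 would have to reach a poorly polarised C1 and that H8-C8 would have to stretch strongly. The forecaster inferred a figure for the barrier from these demands.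

Where on the path should the transition state sit? The forecaster expected a central position because the exchange should be close to thermoneutral.

And how should the bonds move? The forecaster reasoned that H5 should pass between the two oxygens more easily than H8 between the two carbons. The forecaster inferred that O5-H5 would change before H5-O3. The forecaster pictured a single transition state with no intermediate, so the path would run in one stage.

With the structures read, the calculation takes over. What follows is electronic energy at B3LYP-D3(BJ)/def2-SVP in the gas phase, with each barrier counted from the complex of the two partners, wherever nothing else is named. The bond orders are of Wiberg's kind, in the IAO basis and the charges are IAO charges.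

Where does the transition state lie? The transition state comes at 53% of the stretch of the path in which the bonds change. The four bonds at H8 and H5 tell how the atoms stand there: at 53% of the stretch of the path in which the bonds change, the electronic energy at B3LYP-D3(BJ)/def2-SVP in the gas phase is 28.2 kcal/mol above the complex of the two partners, with H8-C1 at 1.33 Å (bond order 0.47), H5-O3 at 1.21 Å (0.42), H8-C8 at 1.34 Å (0.45), O5-H5 at 1.18 Å (0.45). The blind forecast that the transition state would be central holds: early or late is judged here by the bond orders: on average the four forming and breaking bonds have come 50% of their way at the transition state (early under 40%, late over 60%), which makes it central; the place on the way, in per cent of the stretch, is a second measure.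

Do the four bonds change together or one after the other? H8-C1, H5-O3, H8-C8 and O5-H5 are about equally far along at the transition state. Along the stretch, O5-H5 reaches half of its change at 53% of the stretch of the path in which the bonds change, and H5-O3 reaches half of its change at 53% of that stretch. The blind forecast that O5-H5 would change before H5-O3 along the path stays open: the calculation does not settle it.

How high is the saddle point? The calculation gives a 33.0 kcal/mol barrier in electronic energy above the complex of the two partners at ωB97M-V/def2-TZVP//B3LYP-D3(BJ)/def2-SVP in the gas phase. The profile of the path itself has a 28.2 kcal/mol barrier in electronic energy above the complex of the two partners at B3LYP-D3(BJ)/def2-SVP in the gas phase. The blind forecast of 38.0 kcal/mol for the barrier in electronic energy above the complex of the two partners at B3LYP-D3(BJ)/def2-SVP in the gas phase came out 9.8 kcal/mol too high.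

Now the shape of the profile. The blind forecast that the path would run in one stage holds: the path runs in one stage.

Beyond the saddle point, H8 and H5 are again the atoms to look at: at 95% of the stretch of the path in which the bonds change, the electronic energy at B3LYP-D3(BJ)/def2-SVP in the gas phase is 10.2 kcal/mol above the complex of the two partners, with H8-C1 at 1.11 Å (bond order 0.87), H5-O3 at 0.98 Å (0.76), H8-C8 at 1.85 Å (0.06), O5-H5 at 1.62 Å (0.11). From the point at 95% of that stretch the energy has 12.1 kcal/mol yet to fall to the minimum at the product end of the path. The step has a reaction energy of -1.9 kcal/mol in electronic energy between the minima at the two ends of the path at B3LYP-D3(BJ)/def2-SVP in the gas phase.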